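`[H]/N=[C:7](/[O:8][CH:3]=C)[O:1]N`

Three groups sit on one carbon in this reactant, C7: an imine nitrogen carrying a single hydrogen, the oxygen O8 and the oxygen O1. O8 carries a vinyl group through C3, the vinyl carbon with one hydrogen, and a terminal methylene stands beyond C3. O1 carries an amino group. The reaction as drawn, with its reacting atoms labelled, is `[H]/N=[C:7](/[O:8][CH:3]=C)[O:1]N>>N=[C:7]=[O:8].C=[CH:3][O:1]N`. What is called its class here: steps of two public data sets, computed anew, whose bonds form, break and change in order between the same elements and in the same pattern as this one's.

The reactant is one small open-chain molecule, and its central carbon has three neighbours, all of them heteroatoms. One molecule goes in and two come out. The four reacting atoms are C3, O1, C7 and O8; the imine nitrogen, the amino group and the terminal methylene stay outside that set. In this step the vinyl group passes from one oxygen to the other. C3-O8 breaks and C3-O1 forms, and the vinyl carbon C3 keeps its double bond to the methylene throughout, as drawn. C7-O1 breaks in the same step, and C7-O8 rises to a double bond. At the saddle point, the reacting atoms form a ring of four atoms. One product is `N=[C:7]=[O:8]`, isocyanic acid, in which C7 is a carbon with two double bonds, one to nitrogen and a new one to O8. The other is `C=[CH:3][O:1]N`, in which O1 bears the vinyl group through its new bond to C3, with its amino group still in place.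

The geometries come from B3LYP-D3(BJ)/def2-SVP; the barriers, electronic energies in the gas phase, count from the minimum at the reactant end of the path. From B3LYP/def2-SVP to B3LYP-D3(BJ)/def2-SVP this step's barrier goes from 59.0 kcal/mol to 58.2 kcal/mol: by -0.8 kcal/mol. Its class, 112 steps computed alike, has a median of -0.7 kcal/mol for that change, with eight of ten from -1.5 kcal/mol to -0.1 kcal/mol: this step lies inside that span. The barrier at B3LYP/def2-SVP with the class's median added came within 0.8 kcal/mol of the barrier at B3LYP-D3(BJ)/def2-SVP in eight of ten or more of these steps: allow for as much on a next step of the class. This step's own sum, 58.3 kcal/mol, misses its barrier at B3LYP-D3(BJ)/def2-SVP by 0.1 kcal/mol: within the allowance; with nothing added the two barriers lie 0.8 kcal/mol apart; this step is one of the 112 steps counted.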